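A: In `COc1cccc(CC[S@@H+:2][SiH2-:4])c1>>COc1cccc(CC[S:2][SiH3:4])c1` the bond Si4-H2 forms and S2-H2 breaks: H2 leaves S2 for Si4.

B: And the second reaction?

A: The same step, from `CC(C)(C)CC[SH+:2][SiH2-:4]` to `CC(C)(C)CC[S:2][SiH3:4]`. The reacting atoms are S2, Si4 and H2 in both. The one change is the group at the end of the chain: the 3-methoxyphenyl ring gives way to tert-butyl.

B: Where does that group sit relative to the reacting atoms?

A: S2 bears a two-carbon chain, and the group stands on its outer carbon. It stands on no atom that gains or loses a bond, and on no neighbour of one.

B: What does a group out there do to the barrier, and what does it do at the transition state?

A: Take the barrier to begin with. For the energies, the level is ωB97M-V/def2-TZVP//B3LYP-D3(BJ)/def2-SVP in the gas phase, the energies are given in electronic energy and a barrier is counted from the reactant at its lowest located minimum, unless something else is named. In the calculation, from the 3-methoxyphenyl member to the tert-butyl member the barrier in electronic energy above the reactant at its lowest located minimum at ωB97M-V/def2-TZVP//B3LYP-D3(BJ)/def2-SVP in the gas phase goes down by 1.3 kcal/mol, from 20.7 kcal/mol to 19.4 kcal/mol.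

B: Now the transition states. For this part, the bond orders are of Wiberg's kind, in the IAO basis and the charges are IAO charges, at B3LYP-D3(BJ)/def2-SVP. The chain hangs on S2. The next bond to ask about is S2-H2. How far has it come, set beside Si4-H2?

A: At the transition state of the 3-methoxyphenyl member, S2-H2 and Si4-H2 are about equally far along, and Si4-H2 and S2-H2 are about equally far along at the transition state of the tert-butyl member.

B: And across the pair?

A: Side by side, the two members are about the same in the mean share of their change in bond order that the two forming and breaking bonds have made, the charge on H2 and the synchronicity, all at the transition state.

B: What differs, then? Start at S2, the atom that carries the chain.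

A: The charge on S2 at the transition state of the tert-butyl member, -0.03 e, is more positive than that at the transition state of the 3-methoxyphenyl member, -0.06 e.

B: And Si4, the atom that takes up H2?

A: The charge on Si4 at the transition state of the 3-methoxyphenyl member, 0.19 e, is more positive than that at the transition state of the tert-butyl member, 0.16 e.

B: Where does the step end?

A: At the product end, the reaction energy in electronic energy between the reactant and the product, each at its lowest located minimum at ωB97M-V/def2-TZVP//B3LYP-D3(BJ)/def2-SVP in the gas phase for the 3-methoxyphenyl member, -44.8 kcal/mol, and that for the tert-butyl member, -44.0 kcal/mol, are about the same.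

B: Now the level used for the geometries. What do the two barriers come to there?

A: The barrier in electronic energy above the reactant at its lowest located minimum at B3LYP-D3(BJ)/def2-SVP in the gas phase for the 3-methoxyphenyl member, 16.1 kcal/mol, and that for the tert-butyl member, 15.8 kcal/mol, are about the same.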